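Which bonds have to be made and which broken in `COC(=O)[C:8](C)=[N+:3]=[N-:4].C1COC([C:2]#[CH:5])O1>>COC(=O)[C@@:8]1(C)[N:3]=[N:4][CH:5]=[C:2]1C1OCCO1`? Two bonds form, C8-C2 and N4-C5, and none breaks outright. C8-N3 drops to a single bond. C2-C5, drawn as a triple bond in the alkyne, is a double bond in the product.

What do the new bonds join? C8 carries the methyl and ester groups, C2 carries the five-membered ring with its two oxygens, and C5 is the alkyne end with its hydrogen. In the product C8, N3, N4, C5 and C2 stand in one five-membered ring. As drawn, from left to right, this step is a 1,3-dipolar cycloaddition of a diazo compound to an alkyne.

Where was the geometry found? The saddle point and the minima on both sides were optimised at B3LYP-D3(BJ)/def2-SVP. At the saddle point the reacting atoms form a ring of five atoms, and the carbonyl group on C8 is s-trans. Every other level here is a single point on those geometries.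

Two questions stay open: what does each of the other levels do to the barrier, and how high is the barrier at each? For the energies, here the level is B3LYP-D3(BJ)/def2-SVP in the gas phase, energies are told in electronic energy and a barrier is measured from the complex of the two partners, save where something else is named.

Take the shifts first, beginning with another basis set on the same functional. With B3LYP-D3(BJ)/def2-SVP as the reference, B3LYP-D3(BJ)/6-31G(d)//B3LYP-D3(BJ)/def2-SVP gives a barrier, counted from the complex of the two partners, that is 1.4 kcal/mol lower, in electronic energy in the gas phase. Now another functional on the basis set of the reference. With B3LYP-D3(BJ)/def2-SVP as the reference, ωB97X-D/def2-SVP//B3LYP-D3(BJ)/def2-SVP gives a barrier, counted from the complex of the two partners, that is 2.5 kcal/mol higher, in electronic energy in the gas phase. The remaining level differs in functional and in basis set. With B3LYP-D3(BJ)/def2-SVP as the reference, ωB97M-V/def2-TZVP//B3LYP-D3(BJ)/def2-SVP gives a barrier, counted from the complex of the two partners, that is 1.9 kcal/mol higher, in electronic energy in the gas phase.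

What are the barriers themselves, in the same order? The calculation finds a 19.6 kcal/mol barrier above the complex of the two partners, in electronic energy at B3LYP-D3(BJ)/def2-SVP in the gas phase. The next value is an 18.2 kcal/mol barrier above the complex of the two partners, in electronic energy at B3LYP-D3(BJ)/6-31G(d)//B3LYP-D3(BJ)/def2-SVP in the gas phase. After it stands a 22.1 kcal/mol barrier above the complex of the two partners, in electronic energy at ωB97X-D/def2-SVP//B3LYP-D3(BJ)/def2-SVP in the gas phase. The remaining value is a 21.5 kcal/mol barrier above the complex of the two partners, in electronic energy at ωB97M-V/def2-TZVP//B3LYP-D3(BJ)/def2-SVP in the gas phase.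

What separates the two ends of the path, once the new ring stands? The reference gives a reaction energy that comes to -40.6 kcal/mol between the minima at the two ends of the path, in electronic energy at B3LYP-D3(BJ)/def2-SVP in the gas phase. The next value is a reaction energy that comes to -43.9 kcal/mol between the minima at the two ends of the path, in electronic energy at B3LYP-D3(BJ)/6-31G(d)//B3LYP-D3(BJ)/def2-SVP in the gas phase. After it stands a reaction energy that comes to -47.8 kcal/mol between the minima at the two ends of the path, in electronic energy at ωB97X-D/def2-SVP//B3LYP-D3(BJ)/def2-SVP in the gas phase. The remaining value is a reaction energy that comes to -45.7 kcal/mol between the minima at the two ends of the path, in electronic energy at ωB97M-V/def2-TZVP//B3LYP-D3(BJ)/def2-SVP in the gas phase.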